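`F[C:1][F:9].FC(F)(F)OC[C:8]#[CH:6]`

Two bonds have to be made, C1-C6 and C1-C8, and none has to be broken. C6-C8, a triple bond in the reactant, is a double bond in the product. C1 is the carbene carbon and carries two fluorines, one of them F9. C6 is the alkyne carbon that bears hydrogen, and C8 bears the methylene group that leads through oxygen to the trifluoromethyl group. With both new bonds in place, C1, C6 and C8 make up a ring of three atoms. With labels, the step is `F[C:1][F:9].FC(F)(F)OC[C:8]#[CH:6]>>FC(F)(F)OC[C:8]1=[CH:6][C@:1]1(F)[F:9]`. The step drawn here, read from left to right, is an addition of a singlet carbene to an alkyne (a cyclopropene forms).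

The saddle point and the minima on both sides were optimised at B3LYP-D3(BJ)/def2-SVP in gas phase, and every other level here is a single point on those geometries. What does each of these levels do to the barrier of this one saddle point? How high is the barrier at each of them? And what becomes of the reaction energy?

For the energies that now come, unless something else is named, an energy here is an electronic energy at B3LYP-D3(BJ)/def2-SVP in the gas phase, and a barrier is counted from the separated molecules. The first single point changes the basis set and keeps the functional. Set against B3LYP-D3(BJ)/def2-SVP, B3LYP-D3(BJ)/def2-TZVP//B3LYP-D3(BJ)/def2-SVP raises the barrier, counted from the separated molecules, by 3.5 kcal/mol, both in electronic energy in the gas phase. The next level changes the functional and keeps that basis set. Set against B3LYP-D3(BJ)/def2-SVP, PBE0-D3(BJ)/def2-TZVP//B3LYP-D3(BJ)/def2-SVP raises the barrier, counted from the separated molecules, by 1.5 kcal/mol, both in electronic energy in the gas phase. Two levels remain; they share a third functional and differ in basis set. Take them one at a time. Set against B3LYP-D3(BJ)/def2-SVP, ωB97X-D/6-311+G(d,p)//B3LYP-D3(BJ)/def2-SVP raises the barrier, counted from the separated molecules, by 6.6 kcal/mol, both in electronic energy in the gas phase. That leaves the last of the four single points. Set against B3LYP-D3(BJ)/def2-SVP, ωB97X-D/def2-TZVP//B3LYP-D3(BJ)/def2-SVP raises the barrier, counted from the separated molecules, by 7.7 kcal/mol, both in electronic energy in the gas phase.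

Now the barriers themselves, in the same order of levels, with the level of the geometry at the head. In the calculation, the barrier in electronic energy above the separated molecules in the gas phase, always with the saddle point and the minima on both sides as optimised at B3LYP-D3(BJ)/def2-SVP, comes to 3.0 kcal/mol at B3LYP-D3(BJ)/def2-SVP, 6.5 kcal/mol at B3LYP-D3(BJ)/def2-TZVP, 4.5 kcal/mol at PBE0-D3(BJ)/def2-TZVP, 9.6 kcal/mol at ωB97X-D/6-311+G(d,p) and 10.7 kcal/mol at ωB97X-D/def2-TZVP.

The remaining question concerns the two ends of the step, the separated carbene and alkyne on one side and the cyclopropene on the other. For these minima the calculation gives a reaction energy of -57.4 kcal/mol in electronic energy between the separate, relaxed molecules of the two sides at B3LYP-D3(BJ)/def2-SVP in the gas phase. The single points on them give a reaction energy of -50.1 kcal/mol in electronic energy between the separate, relaxed molecules of the two sides at B3LYP-D3(BJ)/def2-TZVP//B3LYP-D3(BJ)/def2-SVP in the gas phase and a reaction energy of -60.9 kcal/mol in electronic energy between the separate, relaxed molecules of the two sides at PBE0-D3(BJ)/def2-TZVP//B3LYP-D3(BJ)/def2-SVP in the gas phase. The series closes with a reaction energy of -55.0 kcal/mol in electronic energy between the separate, relaxed molecules of the two sides at ωB97X-D/6-311+G(d,p)//B3LYP-D3(BJ)/def2-SVP in the gas phase and a reaction energy of -53.4 kcal/mol in electronic energy between the separate, relaxed molecules of the two sides at ωB97X-D/def2-TZVP//B3LYP-D3(BJ)/def2-SVP in the gas phase.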